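I have `C[C:3]#[CH:13].N[CH:4]=[O:5]>>C[C:3]1=[CH:13][O:5][CH:4]1N` as the first reaction and `C[NH:7]O.[O:12]=[N:8][NH2:9]>>C[N:7](O)[N:8]([OH:12])[NH2:9]` as the second reaction. Between the addition of propyne across the carbonyl group of formamide and the addition of methylhydroxylamine across the nitroso group of its partner, do the barriers stand close in electronic energy, and which one is the higher in free energy?

I start with the first reaction and name the atoms. Propyne is a chain of three carbons with a triple bond at its end. C3 is the inner alkyne carbon and carries the methyl group. C13 is the terminal alkyne carbon and carries a hydrogen. Formamide has a single carbon, C4. C4 carries an amino group, a hydrogen and a double bond to O5. That is the whole cast.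

Now I read the changes. C3-C4 forms. C13-O5 forms. C4-O5 drops to a single bond. C3-C13 goes from a triple bond to a double bond. I walk the product from atom to atom: C3, C13, O5, C4, and back to C3. The drawing closes a four-membered ring of three carbons and one oxygen. The methyl group stays on C3 and the amino group stays on C4. Hydrogens sit on the methyl carbon, on C13, on C4 and on the amino nitrogen, at the start and at the end alike. Each one ends on the atom that held it. What is there at the end that was not there at the start? A ring, with its double bond between C3 and C13. I commit to that reading and move on.

Now the second reaction. Methylhydroxylamine has N7 at its centre. N7 carries a methyl group, a hydroxyl group and the hydrogen H7. Its partner has N8 at its centre. N8 has a double bond to O12 and a single bond to N9. N9 is an amino nitrogen with its own hydrogens. At the start, then, hydrogens sit on the methyl carbon, on the hydroxyl oxygen, on N7 and on N9.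

The changes here take a little more care. N7-N8 forms. H7-O12 forms. N7-H7 breaks. N8-O12 drops to a single bond. I follow H7 on the drawing: it starts on N7 and ends on O12. In the product N8 bears N7, O12 and N9, each through a single bond. O12 is now a hydroxyl oxygen, and N7 still carries its methyl and hydroxyl groups. The product has no ring. What is new is a nitrogen-nitrogen bond and a second hydroxyl group.

Now I lay the drawings next to each other. In each reaction a double bond to oxygen becomes a single bond, and in each two new bonds form. Counting the atoms other than hydrogen, I get six in each reaction. The first reaction builds a carbon-carbon bond and a carbon-oxygen bond and ends in a ring. The second builds a nitrogen-nitrogen bond, moves a hydrogen onto oxygen and ends in an open chain. The first also has a triple bond at its start, and the second has none. Side by side, one or more of the bonds that form or break in the second reaction end at a hydrogen atom, in the first reaction none does; both start from two molecules and end as one; the two are paired because their electronic barriers lie within 5.0 kcal/mol, their heavy atoms within three, they share no molecule and are not of one class.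

I keep both products in view: a four-membered ring from the alkyne, an open chain from the nitroso group. All barriers here stand at ωB97M-V/def2-TZVP on geometries from B3LYP-D3(BJ)/def2-SVP in the gas phase; each barrier is counted from the separated molecules. Zero-point and thermal terms come from a frequency calculation at B3LYP-D3(BJ)/def2-SVP, at 298.15 K. The computed path from propyne and formamide ends in the four-membered ring. The first reaction's barrier in kcal/mol: electronic energy 49.7; with zero-point energy 51.4; enthalpy 50.2; free energy (harmonic, 1 atm) 62.5; free energy (low modes after Grimme, 1 M) 60.6. The barrier of the second reaction, kind by kind, in kcal/mol: 50.3 (electronic energy), 48.5 (with zero-point energy), 47.8 (enthalpy), 59.7 (free energy, harmonic, 1 atm), 58.1 (free energy, low modes after Grimme, 1 M). At 298.15 K a move of the standard state from 1 atm to 1 M takes 1.9 kcal/mol (RT ln 24.46) off both free-energy barriers: two molecules become one saddle point in each reaction. Apart from the standard state, the last step moves the first reaction's barrier by about 0.0 and the second's by about +0.2 kcal/mol: the low modes' treatment after Grimme. In electronic energy the two barriers lie within 1.0 kcal/mol of each other; in free energy (low modes after Grimme, 1 M) the first reaction's is the higher by 2.5 kcal/mol. Zero-point energy changes the first reaction's barrier less the second's by +3.5, the step to enthalpy by -0.5, the step to free energy by +0.4 and the last step by -0.3 kcal/mol: +3.1 kcal/mol in all, from -0.6 kcal/mol in electronic energy to +2.5 kcal/mol in free energy (low modes after Grimme, 1 M); a plus raises the first reaction's barrier against the second's. The largest of the four parts is that of zero-point energy; among pairs of this kind (a hydrogen at the changing bonds in one reaction alone; both from two molecules to one) chosen as this one is, computed alike, in which one step leads at all, it is that step in 57 of every 100. With zero-point energy the second reaction's barrier changes by -1.8 and the first reaction's by +1.7 kcal/mol: the lower step is the second reaction's. In the second reaction, N7-H7 breaks at N7, the nitrogen that also carries the methyl and hydroxyl groups. Counted off the drawings, the first reaction has seven bonds to hydrogen at its start and the second seven. Above 2,500 cm-1 the first reaction has seven modes in the two separate molecules and seven at the saddle point, the second seven and six; in both the first count equals the number of bonds to hydrogen atoms; N7-H7, the one bond to hydrogen that breaks in the second reaction, stands beside one such mode that is missing at its saddle point; the first reaction has no bond to hydrogen that breaks and keeps every such mode. The first reaction's zero-point step has -0.4 from the modes above 2,500 cm-1 and +2.1 kcal/mol from all other modes together, the second's -5.2 and +3.4 kcal/mol: the part of the modes above 2,500 cm-1 is the lower in the second reaction. The zero-point step is the lower where a hydrogen is among the atoms whose bonds form or break, as in 67 of 100 pairs of this kind; here every pair of the kind is counted, whichever step leads, and only the two zero-point steps are compared. The modes above 2,500 cm-1 are the stretches of the bonds to hydrogen; in the second reaction the hydrogen whose bond breaks has no such stretch at the saddle point, and that stretch's zero-point energy comes off the barrier; the modes above 2,500 cm-1 put 4.8 kcal/mol between the two zero-point steps, and all other modes together close 1.3 kcal/mol of that gap again.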